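Start with the reactant as drawn, `C=[C:6](O)[C:7](=[O:9])/[C:4](C)=[CH:8]\O`. The ketone carbon C7 carries O9 and sits between two alkene units. On one side is C6, which bears a hydroxyl group and a terminal methylene. On the other side is C4, which bears a methyl group and is doubly bonded to C8; C8 has one hydrogen and a hydroxyl group of its own. The product is `C=[C:6](O)[C@@H:8](O)[C:4](C)=[C:7]=[O:9]`. Going from one drawing to the other, C7-C6 breaks and C6-C8 forms. The hydroxy-vinyl group on C6 moves from the ketone carbon to the enol carbon, across the chain from C7 through C4 to C8. C4-C8 drops to a single bond and C7-C4 rises to a double bond. C7 ends up as the middle carbon of a ketene, and C8 becomes a carbon with four single bonds. No hydrogen changes place. At the transition state C6, C7, C4 and C8 make a ring of four atoms, with O9 outside it.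

What would one make of this from the drawings alone? The forecaster reasoned that the reactant is a stabilised conjugated dienone and that the product gives this up for a ketene and an isolated allylic alcohol. It reasoned that the step should therefore cost energy, and it expected a late transition state. The forecaster thought that a carbon group sliding across three carbons has no comfortable cyclic route, so it expected a high barrier. It also expected the old bond to stretch before the new one closes, with the migrating carbon hovering over C4. The forecaster pictured a dissociative first part and a closure behind the transition state, which would give the path two stages.

Now to the path itself, with two conventions ahead of it. On the energies: unless something else is named, an energy here is an electronic energy at B3LYP-D3(BJ)/def2-SVP in the gas phase, and a barrier is counted from the minimum at the reactant end of the path. On the bonds: the bond orders are of Wiberg's kind, in the IAO basis.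

The place to look is the top of the climb, where C6 sits between its old partner and its new one: at 50% of the stretch of the path in which the bonds change the electronic energy at B3LYP-D3(BJ)/def2-SVP in the gas phase is 70.4 kcal/mol above the minimum at the reactant end of the path, with C6-C8 at 1.95 Å (bond order 0.45), C7-C6 at 1.75 Å (0.60). This is the saddle point itself, for the transition state comes at 50% of the stretch of the path in which the bonds change. Regarding its position, the blind forecast that the transition state would be late does not hold: judged by how far the bond changes have come, the transition state is central.

How high is the top? The calculation finds a barrier in electronic energy above the minimum at the reactant end of the path at B3LYP-D3(BJ)/def2-SVP in the gas phase that comes to 70.4 kcal/mol. Single points on the same geometries yield a barrier in electronic energy above the minimum at the reactant end of the path at ωB97M-V/def2-TZVP//B3LYP-D3(BJ)/def2-SVP in the gas phase that comes to 68.4 kcal/mol. The blind forecast of 33.0 kcal/mol for the barrier in electronic energy above the minimum at the reactant end of the path at B3LYP-D3(BJ)/def2-SVP in the gas phase lies 37.4 kcal/mol under the calculated value.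

Next comes the question of how the two bonds to C6 share the work. For the new bond, C6-C8 reaches half of its change at 53% of the stretch of the path in which the bonds change. For the old one, C7-C6 reaches half of its change at 58% of that stretch. As to sequence, the blind forecast that C7-C6 would change before C6-C8 along the path stays open: the calculation does not settle it. About the shape of the path: the forecast that the path would run in two stages does not hold: the path runs in one stage.

What remains is the product end, where the ketene and the new carbinol carbon are to be inspected: at 97% of the stretch of the path in which the bonds change the electronic energy at B3LYP-D3(BJ)/def2-SVP in the gas phase is 33.1 kcal/mol above the minimum at the reactant end of the path, with C6-C8 at 1.58 Å (bond order 0.91), C7-C6 at 2.26 Å (0.06).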